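For the reaction `[CH:7]#[N+:3][NH-:1].C[Si](C)(C)C[C:9]#[CH:6]>>C[Si](C)(C)C[c:9]1[nH:1][n:3][cH:7][cH:6]1`, which bonds change between which atoms, and how high is the barrier? Two bonds have to be made, C7-C6 and N1-C9, and the drawn triple bonds C7-N3 and C6-C9 each drop to a double bond. The step drawn here, read from left to right, is a 1,3-dipolar cycloaddition of a nitrile imine to an alkyne.

The nitrile imine `[CH:7]#[N+:3][NH-:1]` is a chain of three heavy atoms: C7, N3 and N1. C7 carries one hydrogen and is joined to N3 by the triple bond. N3 bears the formal positive charge and carries no hydrogen. N1 is joined to N3 by a single bond, bears the formal negative charge and carries one hydrogen. Beyond these hydrogens, the nitrile imine has no substituent at any of its three atoms.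

The alkyne `C[Si](C)(C)C[C:9]#[CH:6]` is terminal: C6 carries one hydrogen, and C9 carries a methylene group that links it to a silicon atom bearing three methyl groups. This trimethylsilylmethyl group is the one substituent at the reacting atoms of the alkyne, and its silicon atom stands one carbon away from C9.

The new bonds join the ends of the two molecules. C7, the carbon end of the nitrile imine, bonds to C6, the end of the alkyne that carries hydrogen. N1, the nitrogen end, bonds to C9, the end that carries the substituent. N3, in the middle of the chain, receives no new bond, and N3-N1 is drawn as a single bond on both sides of the arrow. At the saddle point the reacting atoms N1, N3, C7, C6 and C9 form a ring of five atoms.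

The product `C[Si](C)(C)C[c:9]1[nH:1][n:3][cH:7][cH:6]1` holds a new five-membered ring of three carbon atoms and two adjacent nitrogen atoms, and it carries no formal charges. N1 now bears its hydrogen and the bond to C9, and C9 bears the trimethylsilylmethyl group.

Counted from the separated molecules; in this class two molecules meet at the saddle point; all at B3LYP-D3(BJ)/def2-SVP, geometries and harmonic frequencies too, as ideal gases at 298.15 K and 1 atm each. From electronic to Gibbs free energy a barrier adds three changes: zero-point energy, thermal enthalpy, and entropy times minus the temperature. In electronic energy 6.2 kcal/mol, in free energy 18.7 kcal/mol: this reaction's correction comes to +12.5 kcal/mol. By itself the entropy term is +11.9 kcal/mol: two molecules that moved freely are one unit at the saddle point, and that motion is now vibration. Four in five of 108 counted reactions of the class show a correction from +11.3 kcal/mol to +13.9 kcal/mol, median +12.3 kcal/mol; here it lies inside that range. For a further reaction of the class: its electronic barrier plus 12.3 kcal/mol, margin 1.6 kcal/mol: enough in at least four of five counted reactions. For this reaction the sum is 18.5 kcal/mol, the computed barrier 18.7 kcal/mol: a gap of 0.2 kcal/mol, inside the margin.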